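The bonds to be made in `CC(C)(C1CC1)[C:4]#[CH:9].C[S:1][OH:6]>>CC(C)(C1CC1)[C:4](=[CH2:9])[S@:1](C)=[O:6]` are C9-H6 and C4-S1, and the bond to be broken is O6-H6. The alkyne `[CH:9]#[C:4]C(C)(C)C1CC1` is terminal: C9 is its end carbon, and C4 carries a quaternary carbon with two methyl groups and a three-membered ring. The sulfenic acid `C[S:1][OH:6]` brings S1, which bears a methyl group and O6, and O6 bears H6. In the drawn product the former H6 sits on C9, S1 sits on C4 and keeps its oxygen, and C9-C4 and S1-O6 are now double bonds. As drawn, from left to right, this step is a syn addition of a sulfenic acid to an alkyne over five centres, giving the vinyl sulfoxide.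

The saddle point of this step and the minima on both sides were optimised at B3LYP-D3(BJ)/def2-SVP, and every other level discussed here is a single point on those geometries. The setting, unless another is named: electronic energy, B3LYP-D3(BJ)/def2-SVP, the gas phase; a barrier is measured from the separated molecules. How high is the barrier at the level of the geometry? What is the reaction energy? And how far do these two numbers differ from one level to the next?

At the geometry's own level the calculation gives a 7.4 kcal/mol barrier at B3LYP-D3(BJ)/def2-SVP in the gas phase, in electronic energy, above the separated molecules. For the step as a whole, the optimised structures yield a reaction energy of -24.3 kcal/mol at B3LYP-D3(BJ)/def2-SVP in the gas phase, in electronic energy, between the separate, relaxed molecules of the two sides.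

The first comparison changes the basis set alone. This single point gives a 9.8 kcal/mol barrier at B3LYP-D3(BJ)/def2-TZVP//B3LYP-D3(BJ)/def2-SVP in the gas phase, in electronic energy, above the separated molecules. Its figure for the step as a whole is a reaction energy of -28.4 kcal/mol at B3LYP-D3(BJ)/def2-TZVP//B3LYP-D3(BJ)/def2-SVP in the gas phase, in electronic energy, between the separate, relaxed molecules of the two sides. Set against B3LYP-D3(BJ)/def2-SVP, B3LYP-D3(BJ)/def2-TZVP//B3LYP-D3(BJ)/def2-SVP raises the barrier, counted from the separated molecules, by 2.4 kcal/mol, both in electronic energy in the gas phase.

The basis set of that single point now stays and the functional is replaced. On the structures from the optimisation, the calculation arrives at a 13.8 kcal/mol barrier at ωB97M-V/def2-TZVP//B3LYP-D3(BJ)/def2-SVP in the gas phase, in electronic energy, above the separated molecules. Here the step as a whole comes to a reaction energy of -27.1 kcal/mol at ωB97M-V/def2-TZVP//B3LYP-D3(BJ)/def2-SVP in the gas phase, in electronic energy, between the separate, relaxed molecules of the two sides. Set against B3LYP-D3(BJ)/def2-SVP, ωB97M-V/def2-TZVP//B3LYP-D3(BJ)/def2-SVP raises the barrier, counted from the separated molecules, by 6.4 kcal/mol, both in electronic energy in the gas phase.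

The final level in this comparison keeps that basis set as well. Its single point yields a 14.3 kcal/mol barrier at ωB97X-D/def2-TZVP//B3LYP-D3(BJ)/def2-SVP in the gas phase, in electronic energy, above the separated molecules. For the step as a whole it puts forward a reaction energy of -27.8 kcal/mol at ωB97X-D/def2-TZVP//B3LYP-D3(BJ)/def2-SVP in the gas phase, in electronic energy, between the separate, relaxed molecules of the two sides. Set against B3LYP-D3(BJ)/def2-SVP, ωB97X-D/def2-TZVP//B3LYP-D3(BJ)/def2-SVP raises the barrier, counted from the separated molecules, by 6.9 kcal/mol, both in electronic energy in the gas phase.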